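The one bond to be made in `C[C:9](=[CH2:7])[CH-:4][N+:3](c1cccnc1)=[CH2:6]>>C[C:9]1=[CH:4][N:3](c2cccnc2)[CH2:6][CH2:7]1` is C6-C7, and the drawing shows none that breaks outright. C6 is the methylene end on N3, and C7 is the methylene end on C9. Other bonds change their drawn order along the way. N3-C6 drops to a single bond. C9-C7 drops to a single bond. C4-C9 rises to a double bond. On the left, N3 carries a positive formal charge and C4 a negative one; on the right, neither atom carries a charge. The atoms C9, C4, N3, C6 and C7 now make up a five-membered ring, with the pyridine ring on N3 and the methyl group on C9.

The step drawn here, read from left to right, is a 1,5-electrocyclisation of a C-vinyl azomethine ylide.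

Where was the saddle point of this step found? It was optimised at B3LYP-D3(BJ)/def2-SVP, in the gas phase, and so were the minima on both sides. Every other level named below is a single point on those geometries. Two questions stay open. How high is the barrier at each level, and how far does each barrier shift against the level of the geometry?

Unless something else is named, an energy here is an electronic energy at B3LYP-D3(BJ)/def2-SVP in the gas phase, and a barrier is counted from the reactant at its lowest located minimum. For the closure of C6-C7, the calculation arrives at an 8.0 kcal/mol barrier at B3LYP-D3(BJ)/def2-SVP in the gas phase, in electronic energy, above the reactant at its lowest located minimum. The closed ring comes with a -46.6 kcal/mol reaction energy at B3LYP-D3(BJ)/def2-SVP in the gas phase, in electronic energy, between the reactant and the product, each at its lowest located minimum.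

Three levels come next, and they differ in basis set alone. What does M06-2X/6-31G(d) give? On those geometries it yields a 7.1 kcal/mol barrier at M06-2X/6-31G(d)//B3LYP-D3(BJ)/def2-SVP in the gas phase, in electronic energy, above the reactant at its lowest located minimum. The closed ring stands at a -52.7 kcal/mol reaction energy at M06-2X/6-31G(d)//B3LYP-D3(BJ)/def2-SVP in the gas phase, in electronic energy, between the reactant and the product, each at its lowest located minimum. Set against B3LYP-D3(BJ)/def2-SVP, M06-2X/6-31G(d)//B3LYP-D3(BJ)/def2-SVP moves the barrier, counted from the reactant at its lowest located minimum, by 0.9 kcal/mol, which counts as about the same, both in electronic energy in the gas phase.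

And M06-2X/6-311+G(d,p)? Here the saddle point lies at an 8.7 kcal/mol barrier at M06-2X/6-311+G(d,p)//B3LYP-D3(BJ)/def2-SVP in the gas phase, in electronic energy, above the reactant at its lowest located minimum. For the ring, the calculation on the same geometries arrives at a -48.2 kcal/mol reaction energy at M06-2X/6-311+G(d,p)//B3LYP-D3(BJ)/def2-SVP in the gas phase, in electronic energy, between the reactant and the product, each at its lowest located minimum. Set against B3LYP-D3(BJ)/def2-SVP, M06-2X/6-311+G(d,p)//B3LYP-D3(BJ)/def2-SVP moves the barrier, counted from the reactant at its lowest located minimum, by 0.7 kcal/mol, which counts as about the same, both in electronic energy in the gas phase.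

What remains for M06-2X/def2-TZVP, the third of these? The step now shows a 9.1 kcal/mol barrier at M06-2X/def2-TZVP//B3LYP-D3(BJ)/def2-SVP in the gas phase, in electronic energy, above the reactant at its lowest located minimum. The ring comes with a -48.0 kcal/mol reaction energy at M06-2X/def2-TZVP//B3LYP-D3(BJ)/def2-SVP in the gas phase, in electronic energy, between the reactant and the product, each at its lowest located minimum. Set against B3LYP-D3(BJ)/def2-SVP, M06-2X/def2-TZVP//B3LYP-D3(BJ)/def2-SVP raises the barrier, counted from the reactant at its lowest located minimum, by 1.1 kcal/mol, both in electronic energy in the gas phase.

Two levels are left, and they also differ in basis set alone. What does ωB97X-D/6-311+G(d,p) give? On those geometries it yields an 8.8 kcal/mol barrier at ωB97X-D/6-311+G(d,p)//B3LYP-D3(BJ)/def2-SVP in the gas phase, in electronic energy, above the reactant at its lowest located minimum. The closed ring stands at a -50.0 kcal/mol reaction energy at ωB97X-D/6-311+G(d,p)//B3LYP-D3(BJ)/def2-SVP in the gas phase, in electronic energy, between the reactant and the product, each at its lowest located minimum. Set against B3LYP-D3(BJ)/def2-SVP, ωB97X-D/6-311+G(d,p)//B3LYP-D3(BJ)/def2-SVP moves the barrier, counted from the reactant at its lowest located minimum, by 0.8 kcal/mol, which counts as about the same, both in electronic energy in the gas phase.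

And ωB97X-D/def2-TZVP, the last of them? The saddle point lies at a 9.2 kcal/mol barrier at ωB97X-D/def2-TZVP//B3LYP-D3(BJ)/def2-SVP in the gas phase, in electronic energy, above the reactant at its lowest located minimum. For the ring, the calculation on the same geometries arrives at a -49.7 kcal/mol reaction energy at ωB97X-D/def2-TZVP//B3LYP-D3(BJ)/def2-SVP in the gas phase, in electronic energy, between the reactant and the product, each at its lowest located minimum. Set against B3LYP-D3(BJ)/def2-SVP, ωB97X-D/def2-TZVP//B3LYP-D3(BJ)/def2-SVP raises the barrier, counted from the reactant at its lowest located minimum, by 1.2 kcal/mol, both in electronic energy in the gas phase.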